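I start with the drawing: `C[C@:8]1(c2ccc(Br)cc2)[CH:1]=[CH:6][O:4]1>>C/[C:8](c1ccc(Br)cc1)=[CH:1]/[CH:6]=[O:4]`. C8 carries a methyl group and a bromophenyl group, and it is bonded to O4. C8, C1, C6 and O4 form a ring of four atoms. C1 and C6 each carry one hydrogen. On the right the ring is open. O4-C8 breaks. C1-C8 rises to a double bond. C6-C1 drops to a single bond. O4-C6 rises to a double bond, so C6 ends as the carbon of an aldehyde group. The step drawn here, read from left to right, is a four-electron ring opening of a 2H-oxete.

Two questions stand open for me. How high is the barrier of this step? How far does that number differ from level to level? I fix the ground now. The saddle point and the minima on both sides were optimised at B3LYP-D3(BJ)/def2-SVP. Every other level I use is a single point on those geometries. The level is B3LYP-D3(BJ)/def2-SVP in the gas phase and the energies are given in electronic energy, unless something else is named; a barrier is counted from the reactant at its lowest located minimum.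

I take the geometry's own level. The step has a barrier in electronic energy above the reactant at its lowest located minimum at B3LYP-D3(BJ)/def2-SVP in the gas phase that comes to 21.4 kcal/mol. Beside it stands a -28.4 kcal/mol reaction energy in electronic energy between the separate, relaxed molecules of the two sides at B3LYP-D3(BJ)/def2-SVP in the gas phase.

I turn to the first single point. What does the barrier come to there? The calculation has a barrier in electronic energy above the reactant at its lowest located minimum at M06-2X/6-31G(d)//B3LYP-D3(BJ)/def2-SVP in the gas phase that comes to 30.7 kcal/mol. Going from B3LYP-D3(BJ)/def2-SVP to M06-2X/6-31G(d)//B3LYP-D3(BJ)/def2-SVP, in electronic energy in the gas phase, raises the barrier, counted from the reactant at its lowest located minimum, by 9.3 kcal/mol. The two sides are then separated by a -23.6 kcal/mol reaction energy in electronic energy between the separate, relaxed molecules of the two sides at M06-2X/6-31G(d)//B3LYP-D3(BJ)/def2-SVP in the gas phase.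

Now I take the second single point. What comes out for this step? This single point has a barrier in electronic energy above the reactant at its lowest located minimum at PBE0-D3(BJ)/def2-SVP//B3LYP-D3(BJ)/def2-SVP in the gas phase that comes to 25.7 kcal/mol. Going from B3LYP-D3(BJ)/def2-SVP to PBE0-D3(BJ)/def2-SVP//B3LYP-D3(BJ)/def2-SVP, in electronic energy in the gas phase, raises the barrier, counted from the reactant at its lowest located minimum, by 4.3 kcal/mol. Next to it I write down a -23.8 kcal/mol reaction energy in electronic energy between the separate, relaxed molecules of the two sides at PBE0-D3(BJ)/def2-SVP//B3LYP-D3(BJ)/def2-SVP in the gas phase.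

I keep that method and change the basis set. What is the barrier now? I note a barrier in electronic energy above the reactant at its lowest located minimum at PBE0-D3(BJ)/def2-TZVP//B3LYP-D3(BJ)/def2-SVP in the gas phase that comes to 23.5 kcal/mol. Going from B3LYP-D3(BJ)/def2-SVP to PBE0-D3(BJ)/def2-TZVP//B3LYP-D3(BJ)/def2-SVP, in electronic energy in the gas phase, raises the barrier, counted from the reactant at its lowest located minimum, by 2.1 kcal/mol. The last entry for this step is a -25.2 kcal/mol reaction energy in electronic energy between the separate, relaxed molecules of the two sides at PBE0-D3(BJ)/def2-TZVP//B3LYP-D3(BJ)/def2-SVP in the gas phase.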